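Notes to self on the thiolate plus ethyl bromide elimination, `C[S-:4].[CH3:6][CH2:8][Br:9]>>C[SH:4].[CH2:6]=[CH2:8].[Br-:9]`.

Start with what is drawn. The base is `C[S-:4]`: S4 carries the negative charge and one methyl group, nothing else. The substrate is `[CH3:6][CH2:8][Br:9]`, a two-carbon chain. C8 is a methylene carbon that holds Br9. C6 is the neighbouring methyl carbon, and H6 is one of its hydrogens. There are no further substituents on either carbon, only hydrogens.

The products are `C[SH:4]`, `[CH2:6]=[CH2:8]` and `[Br-:9]`. Reading across the arrow: S4-H6 forms, H6-C6 breaks, C8-Br9 breaks, and C6-C8 rises to a double bond. The negative charge starts on S4 and ends on Br9. The shape of the transition state is anti.

Questions to carry along the path. Do the proton transfer and the departure of bromide happen in one go, or does something sit in between? Which of the three bonds moves when? Where on the path is the top, and how high is it?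

Conventions, so I do not mix things up later: energies are given in electronic energy at B3LYP-D3(BJ)/ma-def2-SVP (with p functions on hydrogen) in a conductor-like polarizable continuum model of acetonitrile, unless something else is named, and a barrier is counted from the complex of the two partners; the geometries were optimised in that medium too. Also, the bond orders are of Wiberg's kind, in the IAO basis.

Now the reactant end, where the things to look at are the gap from sulfur to the hydrogen and the two bonds that have to go. In the calculation, 2% into the stretch of the path in which the bonds change, the electronic energy at B3LYP-D3(BJ)/ma-def2-SVP (with p functions on hydrogen) in a conductor-like polarizable continuum model of acetonitrile stands at 2.9 kcal/mol above the complex of the two partners; S4-H6 is 2.37 Å long (bond order 0.06), H6-C6 is 1.11 Å long (0.87), C8-Br9 is 2.12 Å long (0.87).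

Next thing to check is whether the path has any stop on it. The computed path says that along the path the bonds change in one stage.

Then the sequence. For the two bonds of the proton transfer, along the path H6-C6 and S4-H6 change together. For the leaving group against the proton, along the path C8-Br9 changes before H6-C6, and likewise along the path S4-H6 lags behind C8-Br9.

Where is the top? On this path the transition state lies at 49% of the stretch of the path in which the bonds change, and judged by how far the bond changes have come, the transition state is central. What do the bonds look like right there? At that place, at the transition state, H6-C6 is less advanced than C8-Br9.

How high is it? The path's own top corresponds to a barrier in electronic energy above the complex of the two partners at B3LYP-D3(BJ)/ma-def2-SVP (with p functions on hydrogen) in a conductor-like polarizable continuum model of acetonitrile that comes to 13.3 kcal/mol. A single-point energy on the same geometries yields a barrier in electronic energy above the complex of the two partners at ωB97M-V/def2-TZVP//B3LYP-D3(BJ)/ma-def2-SVP (with p functions on hydrogen) in a conductor-like polarizable continuum model of acetonitrile that comes to 22.1 kcal/mol. Keep both values in the notes, each with its own label.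

Last, the product side. What to look at here: whether the hydrogen now belongs to sulfur, how far it stands from C6, and how far bromide has moved from C8. On the way to the products, 75% into the stretch of the path in which the bonds change, the electronic energy at B3LYP-D3(BJ)/ma-def2-SVP (with p functions on hydrogen) in a conductor-like polarizable continuum model of acetonitrile stands at 1.5 kcal/mol above the complex of the two partners; S4-H6 is 1.37 Å long (bond order 0.87), H6-C6 is 1.85 Å long (0.09), C8-Br9 is 2.84 Å long (0.06).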